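Here is the step, a gold alkyne complex closing onto its own amide: `[Au+:6]<-1(<-[CH:1]#[C:2]1CN[C:5]([C@@]1(N=C(SC1)c1c(O)cc(cc1)OCCOCC(O)=O)C)=[O:4])<-[P:3](C(C)(C)C)(C)C(C)(C)C>>[Au:6](<-[P:3](C(C)(C)C)(C)C(C)(C)C)/[CH:1]=[C:2]1/[O:4][C:5](=[NH+]C1)[C@]1(CSC(=N1)c1ccc(OCCOCC(O)=O)cc1O)C`

Start at the carboxylic acid, at the far end of the side chain. Its methylene leads to an ether oxygen, then through an ethylene link to a second ether oxygen on the benzene ring. That ring also carries a hydroxyl group, and it hangs from the carbon between nitrogen and sulfur in a thiazoline ring. The quaternary carbon of the thiazoline bears a methyl group and C5, the amide carbon, with O4 on it. Next come the amide nitrogen, a methylene, then the alkyne, C2 and its terminal partner C1, and with them we reach Au6. Arrows mark ligand atoms that lend electrons to the metal, and neighbouring carbons with arrows are held side-on as one unit. The ligands on Au6 at the start include di-tert-butylmethylphosphine.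

The neural network potential OrbMol v2 supplied both energies and geometries. The complex carries one positive charge overall, and no counterion was included. The step is the attack of an amide oxygen on an alkyne bound to gold. By the drawing, C2-O4 forms, and Au6-C2 breaks. On the end side of the drawing, O4 sits in a new ring with C2, C5, the nitrogen and the methylene; that nitrogen bears a proton, and gold stays on C1 alone, as a vinyl carbon. This is a single step of the cycle, from a complex treated as formed.

The drawing leaves some things open. How far along is the new bond at the top, and how much of the hold on C2 is left there? Does gold slide onto C1 as it goes?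

C2-O4 moves from 1.91 Å at the top to 1.47 Å at the finish. Au6-C2 measures 2.75 Å at the top, against 2.34 Å at the outset and 3.01 Å at the finish. At the outset Au6-C1 is 2.24 Å, at the top 2.12 Å, at the finish 2.06 Å. OrbMol v2 imitates ωB97M-V/def2-TZVPD. Now the bonds inside the reacting atoms. C1-C2 is 1.22 Å at the outset, 1.26 Å at the top and 1.31 Å at the finish. O4-C5 is 1.21 Å at the outset, 1.25 Å at the top and 1.29 Å at the finish. The angle Au6-C1-C2 moves from 79° through 106° at the top to 125°. The angle P3-Au6-C1 moves from 169° at the top to 178° at the finish.

And what does the climb cost? Barriers count from the starting minimum, as gas-phase electronic energy; a small network taught on like steps at ωB97M-V/def2-TZVPD adjusted the electronic energies and left the geometries unchanged. The step passes over a barrier of 11.5 kcal/mol. The barrier rests on a single starting conformer. The step ends 3.9 kcal/mol below its start. From the finish, the vinyl gold product faces a barrier of 15.4 kcal/mol for the way back.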